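`O=C(C(F)(F)F)[C:7]#[N+:4][S-:9].CC[C:1](C1CC1)=[O:2]`

The trifluoroacetyl group stands on C7, one end of the nitrile sulfide, with N4 in the middle and S9 at the other end. In the ketone, the carbonyl carbon C1 carries an ethyl group and a cyclopropyl group, and O2 is its oxygen. As drawn, the step reads `O=C(C(F)(F)F)[C:7]#[N+:4][S-:9].CC[C:1](C1CC1)=[O:2]>>CC[C@:1]1(C2CC2)[S:9][N:4]=[C:7](C(=O)C(F)(F)F)[O:2]1`.

The step drawn here, read from left to right, is a 1,3-dipolar cycloaddition of a nitrile sulfide to a carbonyl group. Two bonds form, C7-O2 and S9-C1, while O2-C1 drops to a single bond and C7-N4 drops from a triple to a double bond. The product holds a five-membered ring.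

How high is the barrier of this step, and what does that one word stand for? For all that comes, energies are given in electronic energy at ωB97M-V/def2-TZVP//B3LYP-D3(BJ)/def2-SVP in the gas phase, unless something else is named, and a barrier is counted from the separated molecules. The saddle point of the step stands with a barrier of 6.5 kcal/mol in electronic energy above the separated molecules at ωB97M-V/def2-TZVP//B3LYP-D3(BJ)/def2-SVP in the gas phase.

What happens to that figure as the kind of energy changes? Adding the zero-point term, the calculation places the saddle point at a barrier of 7.4 kcal/mol in electronic energy with zero-point energy above the separated molecules at ωB97M-V/def2-TZVP//B3LYP-D3(BJ)/def2-SVP in the gas phase. Enthalpy is the next kind, with a barrier of 6.9 kcal/mol in enthalpy above the separated molecules at ωB97M-V/def2-TZVP//B3LYP-D3(BJ)/def2-SVP in the gas phase. Free energy then comes in with a barrier of 22.1 kcal/mol in free energy (harmonic, 1 atm) above the separated molecules at ωB97M-V/def2-TZVP//B3LYP-D3(BJ)/def2-SVP in the gas phase.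

And the low modes? Treating them after Grimme, the computed step has a barrier of 22.1 kcal/mol in free energy (low modes after Grimme, 1 atm) above the separated molecules at ωB97M-V/def2-TZVP//B3LYP-D3(BJ)/def2-SVP in the gas phase.

One choice remains within the free energy. The standard state of a free energy for dissolved molecules is the reference concentration at which each species is counted. On the molar footing, the step carries a barrier of 20.2 kcal/mol in free energy (harmonic, 1 M) above the separated molecules at ωB97M-V/def2-TZVP//B3LYP-D3(BJ)/def2-SVP in the gas phase. With the Grimme treatment on that same footing, the figure is a barrier of 20.2 kcal/mol in free energy (low modes after Grimme, 1 M) above the separated molecules at ωB97M-V/def2-TZVP//B3LYP-D3(BJ)/def2-SVP in the gas phase.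

From where is the barrier counted? The ketone and the nitrile sulfide also form a complex, and that minimum is a second zero. Measured from it, the saddle point stands with a barrier of 15.9 kcal/mol in electronic energy above the complex of the two partners at ωB97M-V/def2-TZVP//B3LYP-D3(BJ)/def2-SVP in the gas phase. The free energy from the same zero comes to a barrier of 18.7 kcal/mol in free energy (harmonic, 1 M) above the complex of the two partners at ωB97M-V/def2-TZVP//B3LYP-D3(BJ)/def2-SVP in the gas phase.

How far apart do the two zeros lie? Counted from the complex of the two partners the barrier in electronic energy at B3LYP-D3(BJ)/def2-SVP in the gas phase is 11.9 kcal/mol higher than counted from the separated molecules. The depth of the complex is no sharp number here: in a double-zeta basis close partners borrow each other's basis functions, and that lowers both the complex and the transition state by a few kcal/mol against the separated molecules.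

Where does the step lead? The path ends with a -29.2 kcal/mol reaction energy in electronic energy between the minima at the two ends of the path at ωB97M-V/def2-TZVP//B3LYP-D3(BJ)/def2-SVP in the gas phase. The same path shows a -18.2 kcal/mol reaction energy in electronic energy between the minima at the two ends of the path at B3LYP-D3(BJ)/def2-SVP in the gas phase.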